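`C/[C:3](c1ccc([N+](=O)[O-])cc1)=[S+:2]\[O-:6].FC(F)(F)[C:1]#[CH:8]`

A methyl group and a phenyl ring with a nitro group para to the point of attachment sit on C3, a trifluoromethyl group sits on C1, and C8 carries a hydrogen, in the reaction as drawn: `C/[C:3](c1ccc([N+](=O)[O-])cc1)=[S+:2]\[O-:6].FC(F)(F)[C:1]#[CH:8]>>C[C@@:3]1(c2ccc([N+](=O)[O-])cc2)[S:2][O:6][CH:8]=[C:1]1C(F)(F)F`. The step drawn here, read from left to right, is a 1,3-dipolar cycloaddition of a sulfine (a thiocarbonyl oxide) to an alkyne. This sulfine has two forms, and this step starts from the one with the larger group on carbon across from the oxygen; its barrier and reaction energy count from that form alone. The sulfine `C/[C:3](=[S+:2]\[O-:6])c1ccc([N+](=O)[O-])cc1` has a chain of three atoms, C3, S2 and O6, with a double bond between C3 and S2, a formal positive charge on S2 and a formal negative charge on O6. The alkyne `[CH:8]#[C:1]C(F)(F)F` is terminal, with a triple bond between C1 and C8. Two bonds form: C3-C1 joins the carbon end of the sulfine to the alkyne carbon bearing the trifluoromethyl group, and O6-C8 joins the oxygen end to the alkyne carbon bearing the hydrogen. C3-S2 drops to a single bond, and C1-C8 drops to a double bond. At the saddle point the reacting atoms form a ring of five atoms. The formal charges on S2 and O6 are gone in the product `C[C@@:3]1(c2ccc([N+](=O)[O-])cc2)[S:2][O:6][CH:8]=[C:1]1C(F)(F)F`, a five-membered ring in which S2 is bonded to both C3 and O6. C3 there carries four different substituents, namely the methyl group, the nitrophenyl group, S2 and C1, and the product is drawn with one configuration at that centre. All barriers rest on electronic energies from B3LYP-D3(BJ)/def2-SVP; each barrier stands above the separated molecules; a solvent model enters by single points alone, on the geometries optimised in the gas phase. From the gas phase to a conductor-like polarizable continuum model of toluene this step's barrier goes from 7.3 kcal/mol to 9.1 kcal/mol: a change of +1.8 kcal/mol. In the class as counted, 695 steps, the median of the shifts is +1.7 kcal/mol, and +0.9 kcal/mol to +2.3 kcal/mol is the span of eight in ten; this step belongs to those counted and lies within that span. Turning to a further step of this class, the barrier in the gas phase plus 1.7 kcal/mol serves as the estimate of the one in the conductor-like model of toluene, plus or minus 0.8 kcal/mol (so far does the span reach from its median); the margin tells how well the one medium's barrier can stand in for the other's, nothing on the continuum model's accuracy. With this step's own numbers the rule reads 7.3 kcal/mol plus 1.7 kcal/mol, or 9.0 kcal/mol; computed in the conductor-like model of toluene, the barrier is 9.1 kcal/mol; the gap, 0.1 kcal/mol, lies inside the margin; the barrier in the gas phase, left as it is, lies 1.8 kcal/mol from the value computed in the conductor-like model of toluene. A basis as small as def2-SVP describes oxidised sulfur poorly. This step's gas-phase barrier is better taken from ωB97M-V/def2-TZVP, which on the same geometries gives 17.7 kcal/mol.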